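Question: in the cycloaddition drawn below, which new bond has come furthest in bond order at the transition state, the carbon-carbon bond from a diene end to the aldehyde carbon, or the carbon-oxygen bond from the other diene end to the carbonyl oxygen?

`C[C:1]1=[CH:5]C[CH:8]=[CH:6]1.FC(F)(F)[CH:7]=[O:4]>>C[C:1]1=[CH:6][C@H:8]2C[C@@H:5]1[C@@H:7](C(F)(F)F)[O:4]2`

Answer. A methyl-substituted cyclopentadiene meets an aldehyde that bears a trifluoromethyl group on the carbonyl carbon. As drawn, C5-C7 forms and C8-O4 forms. In the calculation the reactant end of the path is one complex in which the two partners lie side by side.

Bond by bond, the Wiberg order (IAO basis, at B3LYP-D3(BJ)/def2-SVP) at the reactant end of the path, then at the transition state, then at the product end: C5-C7 0.04, 0.51, 0.95; C8-O4 0.01, 0.26, 0.89; C1-C6 1.11, 1.38, 1.84; C5-C1 1.71, 1.30, 0.99; C6-C8 1.80, 1.49, 1.01; C7-O4 1.93, 1.44, 0.98.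

C5-C7 joins the ring carbon next to the methyl-bearing carbon to the aldehyde carbon, and C8-O4 joins the opposite diene terminus to the carbonyl oxygen; at the transition state C5-C7, which forms, has gone through 52% of its change in bond order, the most among the bonds that form or break, and C8-O4, which forms, through 28%, the least.

The IAO charges on the labelled atoms, at B3LYP-D3(BJ)/def2-SVP, in e, again at the reactant end of the path, the transition state and the product end: C5 -0.18, -0.15, -0.13; C1 0.02, 0.08, 0.03; C6 -0.16, -0.16, -0.19; C8 -0.12, 0.00, 0.08; C7 0.21, 0.11, 0.05; O4 -0.34, -0.48, -0.41.

O4 is the carbonyl oxygen of the aldehyde and becomes the ether bridge of the product; the largest shift toward negative charge among the labelled atoms on the way to the transition state is O4's: 0.14 e. C8 is the diene terminus next to the ring methylene group, the carbon that O4 bonds to; on the way to the transition state C8 has become more positive by 0.12 e: the largest such shift among the labelled atoms.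

Reactant end of the path, transition state, product end: in that order, the sum of the Wiberg orders of the changing bonds that end at one atom: O4 (C8-O4 and C7-O4): 1.94, 1.70, 1.87, the transition state's the lowest of the three; C8 (C8-O4 and C6-C8): 1.81, 1.75, 1.90, the transition state's neither the lowest nor the highest of the three by as much as 0.10.

The reacting atoms make up a ring of six in an endo transition state. For the approach of the aldehyde to the diene carbons the calculation gives an 8.4 kcal/mol barrier in electronic energy above the separated molecules at ωB97M-V/def2-TZVP//B3LYP-D3(BJ)/def2-SVP in the gas phase.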